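First thought on the structures: the forecaster reasoned that a ketene and an aldehyde should close a four-membered lactone ring. For the labels: partner A is `O=[C:8]=[CH:9]F`, which bears C8 and C9, and partner B is `[O:2]=[CH:5]c1cc(F)cc(F)c1`, which bears O2 and C5. Two bonds form, C9-C5 and C8-O2. The product as drawn holds a four-membered ring with a carbonyl group in it. In that product C8 keeps its exocyclic oxygen, C9 keeps its fluorine and C5 keeps the aryl ring with its two fluorines.

The forecaster reasoned that the central ketene carbon C8 should be the electrophilic site. It reasoned that the lone pair on the aldehyde oxygen O2 should be the natural nucleophile toward that carbon. The forecaster expected the new carbon-oxygen bond to be well on its way at the transition state. The forecaster pictured C9 and C5 having to rotate toward each other and acquire tetrahedral character, so it expected C9-C5 to be still long there. The forecaster argued that the fluorine on C9 should sharpen C8 as an electrophile but should do nothing for C9-C5. It reasoned that the two aryl fluorines should make O2 a poorer donor and C5 a somewhat better acceptor.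

For the barrier, the forecaster assumed a thermal ring closure with no catalyst and no Lewis acid. It reasoned that a twisted approach should cost conjugation in both partners, and it guessed its barrier from that. The forecaster judged that its two lengths should put the transition state midway between the separated molecules and the closed ring, and it called that central.

Now the calculation. The saddle point has a single imaginary frequency of 368i cm-1, and along the path the bonds change in one stage.

Geometry comes next, starting with the carbon-carbon bond. The path ends with C9-C5 measuring 1.55 Å at the product end of the path. Back at the saddle point, the optimised structure has C9-C5 measuring 2.45 Å at the transition state. The forecast of 2.35 Å for C9-C5 came out 0.10 Å too short, which counts as a hit.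

Now C8-O2. The product has C8-O2 measuring 1.37 Å at the product end of the path. The saddle point has C8-O2 measuring 1.80 Å at the transition state. On this bond, the forecast of 1.85 Å for C8-O2 came out 0.05 Å too long, which counts as a hit.

Turning to energies, unless something else is named, an energy here is an electronic energy at ωB97M-V/def2-TZVP on geometries from B3LYP-D3(BJ)/def2-SVP in the gas phase, and a barrier is counted from the separated molecules. The overall step comes with a reaction energy of -41.6 kcal/mol in electronic energy between the separate, relaxed molecules of the two sides at ωB97M-V/def2-TZVP//B3LYP-D3(BJ)/def2-SVP in the gas phase.

On the orbital side, partner A has the HOMO of partner A at -6.6 eV at B3LYP-D3(BJ)/def2-SVP and the LUMO of partner A at -2.3 eV at B3LYP-D3(BJ)/def2-SVP. Partner B has the HOMO of partner B at -7.5 eV at B3LYP-D3(BJ)/def2-SVP and the LUMO of partner B at -2.4 eV at B3LYP-D3(BJ)/def2-SVP. Pairing them across the two molecules, the gap from the HOMO of partner B to the LUMO of partner A at B3LYP-D3(BJ)/def2-SVP, 5.2 eV, is larger than the gap from the HOMO of partner A to the LUMO of partner B at B3LYP-D3(BJ)/def2-SVP, 4.2 eV.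

What does it cost to bend the two molecules into their saddle-point shapes? The electronic distortion energy of partner B at B3LYP-D3(BJ)/def2-SVP in the gas phase, 4.7 kcal/mol, is smaller than that of partner A, 16.6 kcal/mol. Setting the pieces of the climb side by side, the 16.6 kcal/mol of electronic energy to distort partner A, the 4.7 kcal/mol of electronic energy to distort partner B and the electronic interaction energy of -13.2 kcal/mol between them add up to the barrier of 8.1 kcal/mol in electronic energy above the separated molecules at B3LYP-D3(BJ)/def2-SVP in the gas phase.

The climb on the convention of these notes comes to a barrier in electronic energy above the separated molecules at ωB97M-V/def2-TZVP//B3LYP-D3(BJ)/def2-SVP in the gas phase that comes to 13.3 kcal/mol. The blind forecast of 30.0 kcal/mol for the barrier in electronic energy above the separated molecules at ωB97M-V/def2-TZVP//B3LYP-D3(BJ)/def2-SVP in the gas phase came out 16.7 kcal/mol too high.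

Last question: where on the path does the saddle point stand? The charges are IAO charges and the bond orders are of Wiberg's kind, in the IAO basis, at B3LYP-D3(BJ)/def2-SVP. The partners carry a net charge of 0.00 e on partner A at the transition state and a net charge of 0.00 e on partner B at the transition state. The two new links show a C9-C5 bond order of 0.21 at the transition state and a C8-O2 bond order of 0.41. The two old links show a C9-C8 bond order of 1.38 and a C5-O2 bond order of 1.40. In terms of progress, C9-C5 stands at 22% of its change in bond order, and C8-O2 stands at 39% of its change in bond order. On average the two forming bonds stand at 31% of their change in bond order. The blind forecast that the transition state would be central does not hold: the transition state is early.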